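A: What happens in `C[C:2]#[N+:10][N-:6]/[C:1](C)=[C:4](/Cl)[CH3:3]>>C/[CH:2]=[N:10]/[N:6]=[C:1](/C)[C:4](Cl)=[CH2:3]`?

B: H3-C2 forms and H3-C3 breaks. As drawn, from left to right, this step is a [1,6] shift of hydrogen from a methyl group, cis to the dipole on the far carbon of the vinyl group, to the nitrile carbon of an N-vinyl nitrile imine, giving an azine. This shift is one of two rival steps of this nitrile imine, and this calculation does not show it to beat the other, ring closure to a 4H-pyrazole. In the reactant, C2 carries a methyl group and is joined by a triple bond to N10, which bears the positive formal charge. N6 bears the negative formal charge and is bonded to C1. C1 carries another methyl group and is double-bonded to C4, and C4 holds a chlorine atom and the methyl carbon C3, which gives up H3. In the azine, both nitrogens are uncharged, C2 holds the former H3 and its methyl group, and N10-C2 is a double bond. C1-N6 rises to a double bond, C4-C1 drops to a single bond, and C3-C4 rises to a double bond, with C3 now a methylene end. Each barrier stands above the reactant at its lowest located minimum; barriers are told in electronic energy, at B3LYP-D3(BJ)/def2-SVP; the structures are the gas-phase ones throughout, and a solvent model is laid on them in single-point calculations. For this step a barrier of 23.7 kcal/mol in the gas phase stands beside one of 23.5 kcal/mol in a conductor-like polarizable continuum model of toluene; that makes a shift of -0.2 kcal/mol. With 99 steps of this class counted, the shift of the barrier has -0.3 kcal/mol as its median and -0.5 kcal/mol to -0.1 kcal/mol as the span of eight in ten; this step, itself not counted, lies within that span. Where a further step of this class comes in, the estimate of the barrier in the conductor-like model of toluene is the value in the gas phase less 0.3 kcal/mol, the margin being 0.2 kcal/mol, the span's greatest distance from the median; such a margin leaves the continuum model's own error aside; with 0.2 kcal/mol of margin on 0.3 kcal/mol, eight cases of ten share the sign of the shift, while its size runs from -0.5 kcal/mol to -0.1 kcal/mol: which way is settled, how far is not. Worked through for this step, 23.7 kcal/mol less 0.3 kcal/mol equals 23.4 kcal/mol; in the conductor-like model of toluene the calculation finds 23.5 kcal/mol, a distance of 0.1 kcal/mol, inside the margin; had nothing been taken off, 0.2 kcal/mol would lie between the two.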